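The question: for the step `C[CH:4]=[N+:3]=[N-:6].C[C:2]#[C:9]Cc1ccccc1>>C[C@@H:4]1[N:3]=[N:6][C:2](C)=[C:9]1Cc1ccccc1`, what barrier and reaction energy does each level of theory give, and what does a change of level do to the barrier?

Two bonds have to be made, C4-C9 and N6-C2, and the drawing marks none as broken. C4 is the diazo carbon, with its methyl group and one hydrogen, and N6 is the terminal nitrogen of the same molecule. On the alkyne, C2 carries a methyl group and C9 carries the benzyl group. C4-N3 drops to a single bond. C9-C2 is a triple bond in the alkyne and a double bond in the product. The product is a five-membered ring of C4, N3, N6, C2 and C9, and C4 keeps its methyl group and its hydrogen there.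

The step drawn here, read from left to right, is a 1,3-dipolar cycloaddition of a diazo compound to an alkyne.

The saddle point and the minima on both sides were optimised at B3LYP-D3(BJ)/def2-SVP, and at the saddle point the reacting atoms form a ring of five atoms. Every other level is a single point on those geometries. Two things are open. What does each other level do to the barrier? And what height does the barrier have at each level?

Energies are given in electronic energy at B3LYP-D3(BJ)/def2-SVP in the gas phase and a barrier is counted from the separated molecules, unless something else is named.

Take the shifts level by level. For the first of the other levels, from B3LYP-D3(BJ)/def2-SVP to M06-2X/6-31G(d)//B3LYP-D3(BJ)/def2-SVP the barrier, counted from the separated molecules, rises by 1.7 kcal/mol; both barriers are in electronic energy in the gas phase. For the second, from B3LYP-D3(BJ)/def2-SVP to ωB97M-V/def2-TZVP//B3LYP-D3(BJ)/def2-SVP the barrier, counted from the separated molecules, rises by 3.5 kcal/mol; both barriers are in electronic energy in the gas phase. As for the heights themselves, level after level on the same structures (the saddle point and the minima on both sides, from B3LYP-D3(BJ)/def2-SVP), the barrier in electronic energy above the separated molecules in the gas phase reads 11.2 kcal/mol at B3LYP-D3(BJ)/def2-SVP, 12.9 kcal/mol at M06-2X/6-31G(d) and 14.7 kcal/mol at ωB97M-V/def2-TZVP.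

Now the reaction energies, in the same order of levels. The calculation places the step at a reaction energy that comes to -57.1 kcal/mol between the separate, relaxed molecules of the two sides, in electronic energy at B3LYP-D3(BJ)/def2-SVP in the gas phase. Next comes a reaction energy that comes to -62.5 kcal/mol between the separate, relaxed molecules of the two sides, in electronic energy at M06-2X/6-31G(d)//B3LYP-D3(BJ)/def2-SVP in the gas phase. The third value is a reaction energy that comes to -60.3 kcal/mol between the separate, relaxed molecules of the two sides, in electronic energy at ωB97M-V/def2-TZVP//B3LYP-D3(BJ)/def2-SVP in the gas phase.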